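Notes to self on the addition of `C=C[C:2]#[N+:9][O-:7]` to `C[N:6](C)/[CH:1]=[CH:3]/C=O`. What sits where, as drawn: C2 is the carbon end of the nitrile oxide and carries a vinyl group; N9 stands in the middle with a formal positive charge, and O7 is the negatively charged end. In the alkene partner, C1 carries the dimethylamino nitrogen N6, and C3 carries a formyl group. C2-C1 forms and O7-C3 forms, so a five-membered ring closes, giving `C=C[C:2]1=[N:9][O:7][C@H:3](C=O)[C@H:1]1[N:6](C)C`. In the drawing, C1-C3 drops to a single bond and C2-N9 drops from a triple to a double bond.

Before any number, the blind forecast. The forecaster reasoned that the amino group pushes electron density and the formyl group pulls it, so that the alkene should be strongly polarised. It mistakenly held that each end of the dipole would meet the alkene carbon suited to it (in fact nucleophilic O7 meets nucleophilic C3, and electrophilic C2 meets electrophilic C1), and reasoned that this supposed match should bring the barrier under that of an unactivated alkene. The vinyl group on the dipole was expected to help a bit further. For the reaction energy, the forecaster argued that trading two pi bonds for two sigma bonds should release a lot of energy, and that the lost conjugation in the alkene partner should take some of it back.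

Convention for everything below: energies are given in electronic energy at ωB97M-V/def2-TZVP//B3LYP-D3(BJ)/def2-SVP in the gas phase, unless something else is named, and a barrier is counted from the separated molecules. For the climb to the saddle point the calculation finds a barrier in electronic energy above the separated molecules at ωB97M-V/def2-TZVP//B3LYP-D3(BJ)/def2-SVP in the gas phase that comes to 21.1 kcal/mol. On the barrier, then, the blind forecast of 11.0 kcal/mol for the barrier in electronic energy above the separated molecules at ωB97M-V/def2-TZVP//B3LYP-D3(BJ)/def2-SVP in the gas phase lies 10.1 kcal/mol under the calculated value. The product side comes out with a reaction energy of -36.8 kcal/mol in electronic energy between the separate, relaxed molecules of the two sides at ωB97M-V/def2-TZVP//B3LYP-D3(BJ)/def2-SVP in the gas phase. The blind forecast of -40.0 kcal/mol for the reaction energy in electronic energy between the separate, relaxed molecules of the two sides at ωB97M-V/def2-TZVP//B3LYP-D3(BJ)/def2-SVP in the gas phase lies 3.2 kcal/mol under the calculated value.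

Now the zero of the count. The two partners can form a complex, and starting there gives a barrier in electronic energy above the complex of the two partners at ωB97M-V/def2-TZVP//B3LYP-D3(BJ)/def2-SVP in the gas phase that comes to 30.6 kcal/mol. At the geometry's own level, counted from the complex of the two partners the barrier in electronic energy at B3LYP-D3(BJ)/def2-SVP in the gas phase is 12.0 kcal/mol higher than counted from the separated molecules. The depth of the complex is no sharp number here: in a double-zeta basis close partners borrow each other's basis functions, and that lowers both the complex and the transition state by a few kcal/mol against the separated molecules.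

Then the level, same geometries throughout: on the geometries optimised at B3LYP-D3(BJ)/def2-SVP, the saddle point's and those of the minima on both sides, the barrier in electronic energy above the separated molecules in the gas phase comes to 17.0 kcal/mol at B3LYP-D3(BJ)/def2-SVP, 22.5 kcal/mol at M06-2X/6-311+G(d,p), 20.1 kcal/mol at M06-2X/6-31G(d), 23.9 kcal/mol at ωB97X-D/def2-TZVP and 21.1 kcal/mol at ωB97M-V/def2-TZVP. As shifts, worth keeping apart: set against B3LYP-D3(BJ)/def2-SVP, M06-2X/6-31G(d)//B3LYP-D3(BJ)/def2-SVP raises the barrier, counted from the separated molecules, by 3.2 kcal/mol, both in electronic energy in the gas phase. With the other basis, set against B3LYP-D3(BJ)/def2-SVP, M06-2X/6-311+G(d,p)//B3LYP-D3(BJ)/def2-SVP raises the barrier, counted from the separated molecules, by 5.5 kcal/mol, both in electronic energy in the gas phase. Finally, set against B3LYP-D3(BJ)/def2-SVP, ωB97X-D/def2-TZVP//B3LYP-D3(BJ)/def2-SVP raises the barrier, counted from the separated molecules, by 7.0 kcal/mol, both in electronic energy in the gas phase.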